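What does putting a tert-butyl group on the end of the diene do to the barrier of this ring closure?

Let us begin with what the drawing tells us, before any energy comes in. The tert-butyl member is `CC(C)(C)/[CH:5]=[CH:3]/[CH:9]=[CH2:7].FC[CH:6]=[O:4]>>CC(C)(C)[C@@H:5]1[CH:3]=[CH:9][CH2:7][C@@H:6](CF)[O:4]1`. The hydrogen member has the same aldehyde, `[O:4]=[CH:6]CF`, and takes the plain diene `[CH2:7]=[CH:9][CH:3]=[CH2:5]` where the other has `[CH2:7]=[CH:9]/[CH:3]=[CH:5]/C(C)(C)C`. Read along the diene chain: C5 is joined to C3, C3 to C9, and C9 to C7. C7 is a methylene end in both members. C5 is the other end, and it is the one place where the two reactions differ, carrying either a further hydrogen or the tert-butyl group. On the aldehyde, C6 is the carbonyl carbon, it bears the fluoromethyl group, and O4 is double-bonded to it.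

Two bonds form: C7-C6 and C5-O4. C6-O4 drops to a single bond, C7-C9 and C3-C5 drop to single bonds, and C9-C3 rises to a double bond. In both members the reacting atoms form a ring of six atoms at the exo transition state. So the changed group sits directly on an atom that gains a bond, the carbon that takes up the oxygen.

From these structures the forecaster reasoned that the aldehyde would accept electrons from the diene. It expected a tert-butyl group on C5 to make the diene the stronger donor and to lower the barrier of that member. The forecaster judged that the room taken up by the group beside the small oxygen would cost less than that gain. The forecaster guessed a size for the gap between the two barriers, with the tert-butyl member below.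

Unless the sentence names something else, read every energy as electronic energy at ωB97M-V/def2-TZVP on geometries from B3LYP-D3(BJ)/def2-SVP in the gas phase and every barrier as measured from the separated molecules. Take the direction of the effect. The blind forecast that the tert-butyl member would have the lower barrier holds: the barrier in electronic energy above the separated molecules at ωB97M-V/def2-TZVP//B3LYP-D3(BJ)/def2-SVP in the gas phase for the hydrogen member, 24.0 kcal/mol, is higher than that for the tert-butyl member, 20.4 kcal/mol. As to its size, the blind forecast of 2.0 kcal/mol for the gap by which the tert-butyl member would lie below the other, both barriers taken in electronic energy above the separated molecules at ωB97M-V/def2-TZVP//B3LYP-D3(BJ)/def2-SVP in the gas phase, came out 1.6 kcal/mol too small, which counts as a hit. From one member to the other, the barrier in electronic energy above the separated molecules at ωB97M-V/def2-TZVP//B3LYP-D3(BJ)/def2-SVP in the gas phase of the tert-butyl member lies 3.6 kcal/mol below that of the hydrogen member.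

Now we can step inside the two transition states and take the bonds one at a time. The bond orders are of Wiberg's kind, in the IAO basis and the charges are IAO charges, at B3LYP-D3(BJ)/def2-SVP. The tert-butyl group stands on C5. The bond to ask about next is C5-O4, with C7-C6 beside it. At the transition state of the tert-butyl member, C5-O4 is less advanced than C7-C6. Comparing the two members, the two members are about the same in the share of its change in bond order that C7-C6 has made, the share of its change in bond order that C5-O4 has made, the charge on C7 and the charge on C6, all at the transition state.

Next come the charges on the atoms of C5-O4. The charge on C5 at the transition state of the hydrogen member, -0.13 e, is more negative than that at the transition state of the tert-butyl member, 0.03 e. At the oxygen end of that bond, the charge on O4 at the transition state of the tert-butyl member, -0.49 e, is more negative than that at the transition state of the hydrogen member, -0.45 e.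

Now follow the path on to its end, where each product holds a closed six-membered ring. For the two products, the reaction energy in electronic energy between the separate, relaxed molecules of the two sides at ωB97M-V/def2-TZVP//B3LYP-D3(BJ)/def2-SVP in the gas phase for the hydrogen member, -29.8 kcal/mol, and that for the tert-butyl member, -29.1 kcal/mol, are about the same. Turning back to the barriers, the barrier in electronic energy above the separated molecules at B3LYP-D3(BJ)/def2-SVP in the gas phase for the tert-butyl member, 13.8 kcal/mol, is lower than that for the hydrogen member, 18.1 kcal/mol.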